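Can you walk me through `CN(C)C(=O)[CH:9]=[N+:5]=[N-:7].C[C:3]#[C:2]C=O>>CN(C)C(=O)[C@@H:9]1[N:5]=[N:7][C:3](C)=[C:2]1C=O`: how high is the barrier, and what does the transition state look like?

Let us begin with what the forecaster could see, and what it could not. The forecaster had the drawn structures, the bonds that change and the question; it had no number of the calculation. You can stand in the same place, so read the drawing with me.

As drawn, from left to right, this step is a 1,3-dipolar cycloaddition of a diazo compound to an alkyne. Partner A is `CN(C)C(=O)[CH:9]=[N+:5]=[N-:7]`, which bears N5, N7 and C9, and partner B is `C[C:3]#[C:2]C=O`, which bears C2 and C3. In partner A, C9 carries the dimethylamide group and is bonded to N5, and N5 is bonded to N7. In partner B, C2 carries the aldehyde, C3 carries the methyl group, and the two are joined by a triple bond. Two bonds form, C9-C2 and N7-C3, and they close a ring of five atoms. C9-N5 drops to a single bond, and C2-C3 ends as a double bond.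

Now follow the reasoning about the height of the barrier. The forecaster reasoned that the dimethylamide group would pull electron density away from C9. It concluded that the dipole would be less nucleophilic for that reason. The forecaster argued that the aldehyde on C2 would make the remote carbon C3 the naturally electrophilic site. On this path C9 attaches to C2, the carbon bearing the aldehyde. The forecaster inferred that the nucleophilic carbon of the dipole would miss the most electrophilic alkyne carbon. The forecaster judged that this mismatch would push the barrier up.

The next thought concerned the two new bonds. The forecaster thought that carbon-carbon bond formation would run somewhat ahead of nitrogen-carbon bond formation, because the diazo carbon was the more polarizable terminus. The forecaster also reasoned that the new carbon-carbon bond would be the stronger one. It expected the C9-C2 distance to be the shorter of the two at the transition state. Both distances should still be long beside the final bonds, and the alkyne should have only begun to bend. The transition state would then sit near the middle of the path.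

Now we leave the forecast and turn to the calculation, taking the path as a whole to begin with. Along the path the bonds change in one stage. The saddle point has a single imaginary frequency of 409i cm-1. C9-C2 makes up 55% of the stretching of the two forming bonds in the imaginary mode, and N7-C3 makes up 45% of the stretching of the two forming bonds in the imaginary mode.

Next we take the two contacts one at a time. The optimised structure has a C9-C2 distance of 2.19 Å at the transition state. The forecast of 2.25 Å for C9-C2 proved 0.06 Å too long, which counts as a hit. On the nitrogen side, the same structure has an N7-C3 distance of 2.34 Å. The forecast of 2.45 Å for N7-C3 proved 0.11 Å too long, which counts as a hit. For scale, the two new bonds finish with a C9-C2 distance of 1.49 Å at the product end of the path and an N7-C3 distance of 1.43 Å.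

Distances alone leave open how far the bonding has come, so we also need another measure. Here the bond orders are of Wiberg's kind, in the IAO basis and the charges are IAO charges, at B3LYP-D3(BJ)/def2-SVP. The calculation finds a bond order of 0.32 for C9-C2 at the transition state and a bond order of 0.25 for N7-C3. The bonds already present in the partners carry a bond order of 1.28 for C9-N5, a bond order of 2.37 for C2-C3 and a bond order of 2.30 for N5-N7. C9-C2 has covered 32% of the way to its product bond order, and N7-C3 has covered 22% of the way to its product bond order. The two forming bonds have made 27% of their change in bond order on average. The blind forecast that the transition state would be central does not hold: this is an early transition state.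

Electrons move between the partners as well: partner A has given up 0.12 e of charge at the transition state, and partner B has taken up 0.12 e of charge at the transition state.

That leaves the energies, and here the footing needs stating with care. To be exact, what follows is electronic energy with zero-point energy at ωB97X-D/def2-TZVP on geometries from B3LYP-D3(BJ)/def2-SVP in the gas phase, with each barrier counted from the complex of the two partners, wherever nothing else is named. Across the whole step, the calculation arrives at a -43.3 kcal/mol reaction energy at ωB97X-D/def2-TZVP//B3LYP-D3(BJ)/def2-SVP in the gas phase, in electronic energy with zero-point energy, between the minima at the two ends of the path.

Next comes the price of reshaping the two partners. The electronic distortion energy of partner A at B3LYP-D3(BJ)/def2-SVP in the gas phase, 20.7 kcal/mol, is larger than that of partner B, 10.8 kcal/mol. The 20.7 kcal/mol of electronic energy to distort partner A, the 10.8 kcal/mol of electronic energy to distort partner B and the electronic interaction energy of -18.3 kcal/mol between them add up to the barrier of 13.2 kcal/mol in electronic energy above the separated molecules at B3LYP-D3(BJ)/def2-SVP in the gas phase.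

Now for your first question. The climb from the complex comes out as a barrier of 23.1 kcal/mol at ωB97X-D/def2-TZVP//B3LYP-D3(BJ)/def2-SVP in the gas phase, in electronic energy with zero-point energy, above the complex of the two partners. The blind forecast of 21.0 kcal/mol for the barrier in electronic energy with zero-point energy above the complex of the two partners at ωB97X-D/def2-TZVP//B3LYP-D3(BJ)/def2-SVP in the gas phase proved 2.1 kcal/mol too low.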